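Note to self on the fragmentation of `C#[C:4][CH:8](N)/[CH:1]=[CH:3]\[CH3:6]` into `[CH2:6]=[CH:3]/[CH:1]=[CH:8]/N` and `C#[CH:4]`. On seeing the structures, the forecaster thought of a cyclic hydrogen shift coupled to a carbon-carbon cleavage. The atoms involved are C4, C8, C1, C3, C6 and H6. H6 starts on the methyl carbon C6 and ends on the alkyne carbon C4. C6-H6 breaks, C4-H6 forms, and C8-C4 breaks. The amino group sits on C8, and the methyl group is cis to C8 across the C1-C3 double bond.

The forecaster reasoned that the cis arrangement should let the methyl hydrogen reach C4. For the barrier, the forecaster argued that C8-C4 should be a strong bond to cleave. It reasoned that the alkyne carbon would have to bend to take up the hydrogen, and that this bending should cost energy. The forecaster thought that the amino group would help by donating toward C8 as the bond stretches, but that this help should trim only a small amount. For the position of the saddle point, the forecaster assumed an energy-consuming fragmentation, so it expected a transition state lying toward the products. The hydrogen was expected to sit past the midpoint of its transfer, closer to C4 than to C6.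

Now the calculation, geometry to begin with. At the saddle point the reacting atoms form a ring of six atoms, and the path has a single stage. The mode that carries the system over the top has a single imaginary frequency of 979i cm-1. Within that mode, of the stretching of the three forming and breaking bonds in the imaginary mode, C6-H6 makes up 50%, and of the stretching of the three forming and breaking bonds in the imaginary mode, C4-H6 makes up 46%. For the carbon-carbon cleavage, of the stretching of the three forming and breaking bonds in the imaginary mode, C8-C4 makes up 4%.

For the hydrogen's new partner, the optimised structure has C4-H6 at 1.28 Å at the transition state, against C4-H6 at 1.08 Å at the product end of the path. On that distance, the blind forecast of 1.38 Å for C4-H6 at the transition state was 0.10 Å too long, which counts as a hit. The old bond starts as C6-H6 at 1.10 Å at the reactant end of the path and appears at the saddle point as C6-H6 at 1.51 Å at the transition state. The forecast of 1.42 Å for C6-H6 was 0.09 Å too short, which counts as a hit. The cleaving carbon-carbon bond goes from C8-C4 at 1.48 Å at the reactant end of the path to C8-C4 at 1.92 Å at the transition state.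

Next question: how high is the climb? Convention for my own reference: unless something else is named, an energy here is an electronic energy at ωB97M-V/def2-TZVP on geometries from B3LYP-D3(BJ)/def2-SVP in the gas phase, and a barrier is counted from the minimum at the reactant end of the path. The computed path has a 58.7 kcal/mol barrier in electronic energy above the minimum at the reactant end of the path at ωB97M-V/def2-TZVP//B3LYP-D3(BJ)/def2-SVP in the gas phase. Checked against this number, the blind forecast of 47.0 kcal/mol for the barrier in electronic energy above the minimum at the reactant end of the path at ωB97M-V/def2-TZVP//B3LYP-D3(BJ)/def2-SVP in the gas phase was 11.7 kcal/mol too low. The fragmentation itself comes with a reaction energy of 17.9 kcal/mol in electronic energy between the minima at the two ends of the path at ωB97M-V/def2-TZVP//B3LYP-D3(BJ)/def2-SVP in the gas phase.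

What remains is how far along the bonds are at the top. Another convention: bond orders are Wiberg bond orders in the IAO basis and charges are IAO charges, at B3LYP-D3(BJ)/def2-SVP. For the three bonds in turn, C4-H6 has covered 61% of the way to its product bond order at the transition state, C6-H6 has covered 63% of the way to its product bond order, and C8-C4 has covered 51% of the way to its product bond order. The carbon skeleton shows C6-C3 with a bond order of 1.36, C1-C3 with a bond order of 1.55 and C8-C1 with a bond order of 1.23. Overall, on average the three forming and breaking bonds stand at 58% of their change in bond order. As to where the saddle point lies along the path, the blind forecast that the transition state would be late does not hold: this is a central transition state.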